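For `C[C:2]1=[CH:7][S:9][C@@H:6]1Cl>>C/[C:2]([CH:7]=[S:9])=[CH:6]\Cl`, where S9-C6 has to break, C2-C6 and S9-C7 each rise to a double bond and C7-C2 drops to a single bond, what barrier does the step carry?

The step drawn here, read from left to right, is a four-electron ring opening of a 2H-thiete. The reactant is a four-membered ring of C2, C7, S9 and C6 with one carbon-carbon double bond, C7-C2. C2 carries a methyl group and C7 one hydrogen, while S9 bridges C7 and C6. C6 is the saturated ring carbon and a stereocentre, bearing a chlorine and a hydrogen. The product is an open chain with two new double bonds: a thioaldehyde end at C7, where S9 is now terminal, and an alkene between C2 and C6, where C6 bears the chlorine and a hydrogen and is no longer a stereocentre.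

Geometries from B3LYP-D3(BJ)/def2-SVP; on them electronic energies in the gas phase, barriers from the reactant at its lowest located minimum. This step's barrier reads 18.2 kcal/mol at B3LYP-D3(BJ)/def2-SVP and 25.1 kcal/mol at ωB97M-V/def2-TZVP, a move by +6.9 kcal/mol. For that change the class's median is +6.3 kcal/mol over 106 steps computed alike; eight of ten lie between +5.5 kcal/mol and +7.8 kcal/mol; this step lies inside that span. For a next step of this class computed alike, add the class's median to its barrier at B3LYP-D3(BJ)/def2-SVP and allow 1.5 kcal/mol either way for the barrier at ωB97M-V/def2-TZVP: in eight of ten cases or more a counted step stayed within the allowance. By themselves this step's two barriers differ by 6.9 kcal/mol; the sum comes to 24.5 kcal/mol with the median, 0.6 kcal/mol away: within the allowance. The 106 steps counted include this step.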